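`CC(C)(C)[C:1]#[N+:6][S-:3].CS[CH:5]=[CH2:8]>>CS[C@@H:5]1[S:3][N:6]=[C:1](C(C)(C)C)[CH2:8]1`

`C1COC([C:1]#[N+:6][S-:3])O1.CS[CH:5]=[CH2:8]>>CS[C@@H:5]1[S:3][N:6]=[C:1](C2OCCO2)[CH2:8]1`

The pair shown is made of two reactions of a single class: from left to right as drawn, a 1,3-dipolar cycloaddition of a nitrile sulfide to an alkene each time.

Both the tert-butyl member and the 1,3-dioxolan-2-yl member start from the same alkene, methyl vinyl sulfide: C5 carries the methylsulfanyl group and C8 is the methylene end. Its partner on the left-hand side is a nitrile sulfide each time, a chain of C1, N6 and S3 with a triple bond between C1 and N6, a formal plus charge on N6 and a formal minus charge on S3. The right-hand side of each reaction is one neutral molecule built on a five-membered ring. Going round that ring: C5, S3, N6, C1, C8, and back to C5.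

Same bond changes in both members. C1-C8 forms and S3-C5 forms. C8-C5 drops to a single bond, and C1-N6 is drawn triple on the left and double on the right. The formal charges on N6 and S3 are gone.

The changed group is the one on C1: tert-butyl in one member, 1,3-dioxolan-2-yl in the other, attached through the ring carbon between its two oxygens. On the left-hand side it is bonded directly to C1, the nitrile sulfide carbon. On the right-hand side it is still on C1, now the ring carbon holding the double bond to N6 and the new bond to C8. Either way, it sits on an atom whose bonds change.

Reaction energies are ranked with their signs, the more negative being the lower, and not ranked at 1.0 kcal/mol or less apart; only the level changes; the reaction energies stay electronic and in the gas phase; a reaction energy is, for both members, the difference between the separate, relaxed molecules of the two sides, left-hand side subtracted from right-hand side; the same structures, those optimised at B3LYP-D3(BJ)/def2-SVP, are used at both levels.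

At B3LYP-D3(BJ)/def2-SVP the reaction energy of the tert-butyl member is -46.1 kcal/mol and that of the 1,3-dioxolan-2-yl member -52.8 kcal/mol: the 1,3-dioxolan-2-yl member is lower in reaction energy by 6.7 kcal/mol.

The reaction energies at ωB97M-V/def2-TZVP are -51.6 kcal/mol (the tert-butyl member) and -58.5 kcal/mol (the 1,3-dioxolan-2-yl member); the two differ by 6.9 kcal/mol, with the 1,3-dioxolan-2-yl member the lower.

On paper, the 1,3-dioxolan-2-yl member's reaction forwards and the tert-butyl member's backwards add up to an exchange, whose energy is the 1,3-dioxolan-2-yl member's reaction energy less the tert-butyl member's.

On going from B3LYP-D3(BJ)/def2-SVP to ωB97M-V/def2-TZVP the reaction energy of the tert-butyl member shifts by -5.5 kcal/mol, the one of the 1,3-dioxolan-2-yl member by -5.7 kcal/mol; the difference was -6.7 kcal/mol and becomes -6.9 kcal/mol: a change of 0.2 kcal/mol.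

The count for this class covers 1,131 pairs built from 621 reactions: the median shift of a reaction energy is 7.4 kcal/mol in size, the median change of a difference 0.5 kcal/mol; eight in ten differences change by 1.1 kcal/mol or less; a lower member can be named at B3LYP-D3(BJ)/def2-SVP in 879 pairs: at ωB97M-V/def2-TZVP the same member is lower in 798, the other in none, and the call is too close in 81; this pair is part of that count.

In the case of one more pair from this class, carry the difference at B3LYP-D3(BJ)/def2-SVP over unchanged; eight times out of ten the difference at ωB97M-V/def2-TZVP lies within 1.1 kcal/mol of that; the lower member stays the lower in 798 of 879 pairs that can be ranked; one reaction energy alone shifts by 7.4 kcal/mol in the median, at least double the 0.5 kcal/mol of a difference; whether either level is right in itself, these counts do not say.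

For this pair the rule is off by 0.2 kcal/mol, a miss within the 1.1 kcal/mol that covers eight pairs in ten; and the 1,3-dioxolan-2-yl member keeps the lower reaction energy from B3LYP-D3(BJ)/def2-SVP to ωB97M-V/def2-TZVP.

How often such an estimate holds was counted on some computed cases of the class; for further cases it may hold less often.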